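`[CH:6]#[N+:2][CH2-:4].COC(OC)[CH:5]=[C:3](C)C`

One group is changed and nothing else: on C5, the dimethoxymethyl member `COC(C=C(C)C)OC` carries a dimethoxymethyl group, and the dimethylcarbamoyl member `CC(C)=CC(=O)N(C)C` carries a dimethylcarbamoyl group. Both members share the other reactant, `C#[N+][CH2-]`. For the dimethoxymethyl member the reaction is drawn as `[CH:6]#[N+:2][CH2-:4].COC(OC)[CH:5]=[C:3](C)C>>COC(OC)[C@@H:5]1[CH2:4][N:2]=[CH:6][C:3]1(C)C`. Two bonds form, C6-C3 and C4-C5, while C3-C5 drops to a single bond and N2-C6 drops from a triple to a double bond. The product ring has five members. The changed group therefore stands on an atom that gains a bond, and C5 is also one end of the old double bond.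

What has to be known? Does the swap on C5 touch the barrier at all, and in which direction? Does it act on the bond at C5 alone, or also on the bond that forms at the other end of the double bond?

The energies need a convention: unless something else is named, barriers are counted from the separated molecules and given in electronic energy, in the gas phase, at ωB97M-V/def2-TZVP//B3LYP-D3(BJ)/def2-SVP. With that settled, going from the dimethoxymethyl member to the dimethylcarbamoyl member lowers the barrier in electronic energy above the separated molecules at ωB97M-V/def2-TZVP//B3LYP-D3(BJ)/def2-SVP in the gas phase by 2.1 kcal/mol, from 7.6 kcal/mol to 5.5 kcal/mol.

A barrier is one number, and the structures behind it still have to be inspected. For those structures, charges are IAO charges and bond orders are Wiberg bond orders in the IAO basis, at B3LYP-D3(BJ)/def2-SVP. As for position on the path, the transition state is early in both members.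

The bond at the changed carbon is the one to inspect now. How long is C4-C5 in each member? In the calculation, C4-C5 at the transition state of the dimethylcarbamoyl member, 2.72 Å, is longer than that bond at the transition state of the dimethoxymethyl member, 2.47 Å. And what of the bond at the other end? The optimised structures have C6-C3 at the transition state of the dimethylcarbamoyl member, 2.22 Å, is shorter than that bond at the transition state of the dimethoxymethyl member, 2.40 Å.

How do the two bonds stand within each member? For the one with the acetal carbon on C5, C4-C5 at the transition state of the dimethoxymethyl member, 2.47 Å, is longer than C6-C3, 2.40 Å, and at the transition state of the dimethoxymethyl member, C6-C3 and C4-C5 are about equally far along. For the other, C4-C5 at the transition state of the dimethylcarbamoyl member, 2.72 Å, is longer than C6-C3, 2.22 Å.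

Distances leave open where the charge sits. Which reacting atoms differ between the members? The carbon bearing the group comes up for inspection: the charge on C5 at the transition state of the dimethoxymethyl member, -0.21 e, is more positive than that at the transition state of the dimethylcarbamoyl member, -0.28 e. Its new neighbour needs checking too: the charge on C4 at the transition state of the dimethoxymethyl member, -0.22 e, and that at the transition state of the dimethylcarbamoyl member, -0.22 e, are about the same. At the other new bond, the charge on C3 at the transition state of the dimethylcarbamoyl member, 0.08 e, is more positive than that at the transition state of the dimethoxymethyl member, 0.05 e, and the charge on C6 at the transition state of the dimethoxymethyl member, -0.13 e, is more negative than that at the transition state of the dimethylcarbamoyl member, -0.08 e.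

Where does each step end? Computed from the relaxed molecules, the reaction energy in electronic energy between the separate, relaxed molecules of the two sides at ωB97M-V/def2-TZVP//B3LYP-D3(BJ)/def2-SVP in the gas phase for the dimethylcarbamoyl member, -73.7 kcal/mol, is higher than that for the dimethoxymethyl member, -76.8 kcal/mol.

Do the two barriers keep their order when the energies come from the method used for the geometries? In the calculation, the barrier in electronic energy above the separated molecules at B3LYP-D3(BJ)/def2-SVP in the gas phase for the dimethylcarbamoyl member, 2.6 kcal/mol, is lower than that for the dimethoxymethyl member, 5.2 kcal/mol.

Does the C6-C3 distance go along with the barrier here?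

In this pair the lower barrier in electronic energy above the separated molecules at ωB97M-V/def2-TZVP//B3LYP-D3(BJ)/def2-SVP in the gas phase goes with the shorter C6-C3 distance at the transition state.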